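In `[H]/[N:5]=[CH:9]\C.C[CH2:7][CH2:6][OH:1]>>[O:1]=[CH2:6].C[CH:9]([NH2:5])[CH2:7]C` the imine carbon C9 carries a methyl group and one hydrogen, and the imine nitrogen N5 carries one hydrogen. The steps of its class are taken from two public data sets and computed anew: those in which the same pattern of bonds between the same elements forms, breaks and changes in order.

The first molecule is the imine of acetaldehyde, `[H]/[N:5]=[CH:9]\C`, with a double bond between N5 and C9. The second is propanol, `C[CH2:7][CH2:6][OH:1]`, a straight-chain alcohol. Its oxygen O1 bears the hydroxyl hydrogen H1 and is attached to the methylene carbon C6. C6 is bonded to a second methylene carbon, C7, and C7 bears the terminal methyl group. Neither molecule carries a ring or a formal charge.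

Two bonds of the alcohol break. C6-C7 breaks, which separates the two methylene carbons, and O1-H1 breaks, which takes the hydroxyl hydrogen off the oxygen. Two new bonds join the partners. C7-C9 forms, which attaches the alcohol's ethyl end to the imine carbon, and H1-N5 forms, which places the hydroxyl hydrogen on the imine nitrogen. In the same step, C6-O1 rises to a double bond and C9-N5 drops to a single bond. At the saddle point the reacting atoms O1, H1, N5, C9, C7 and C6 form a ring of six atoms.

The oxygen end leaves as formaldehyde, `[CH2:6]=[O:1]`. The other product is the primary amine `C[CH2:7][CH:9](C)[NH2:5]`: C9 now bears an ethyl group beside its methyl group and hydrogen, and N5 bears two hydrogens, the former H1 among them.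

On geometries from B3LYP-D3(BJ)/def2-SVP throughout: electronic energies in the gas phase, with barriers from the separated molecules. From M06-2X/def2-TZVP to ωB97M-V/def2-TZVP this step's barrier goes from 63.6 kcal/mol to 64.3 kcal/mol: by +0.7 kcal/mol. In its class, 130 steps computed alike, the same change comes to +0.6 kcal/mol in the median and to between -0.6 kcal/mol and +1.4 kcal/mol in eight of ten: this step lies inside that span. Add the class's median to a barrier at M06-2X/def2-TZVP: in eight of ten or more of these steps the sum lay within 1.2 kcal/mol of the barrier at ωB97M-V/def2-TZVP; on a next step of the class allow for as much. On this step itself 63.6 kcal/mol with the median added gives 64.2 kcal/mol, 0.1 kcal/mol from the 64.3 kcal/mol at ωB97M-V/def2-TZVP: within that allowance; without the median added the miss is 0.7 kcal/mol; this step is itself among the 130 steps counted.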